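`COC(=O)[C:8]1=[C:5](c2ccccn2)[N:2](C)[C:7](=[O:3])[C:4]1=[O:6]`

Question: which bonds change in the step drawn below, between which atoms, and what does the calculation give for its reaction energy?

A methyl group sits on N2, a pyridine ring on C5 and a methyl ester group on C8, while C7 and C4 each carry a carbonyl oxygen, O3 and O6 respectively. The step as drawn is `COC(=O)[C:8]1=[C:5](c2ccccn2)[N:2](C)[C:7](=[O:3])[C:4]1=[O:6]>>COC(=O)[C:8](/[C:5](c1ccccn1)=[N:2]/C)=[C:4]=[O:6].[C-:7]#[O+:3]`. As drawn, from left to right, this step is a loss of carbon monoxide from a pyrrole-2,3-dione to an imidoylketene.

The reactant holds a five-membered ring with one nitrogen atom and four carbon atoms. Within it, the carbonyl carbons C7 and C4 are bonded to each other, C7 is also bonded to N2 as an amide carbonyl, and C5 and C8 share the ring's carbon-carbon double bond. The product side holds two molecules, and no other reagent appears on either side. One is carbon monoxide, made of C7 and O3 alone, with a formal negative charge on C7 and a formal positive charge on O3. The other is an open chain in which C4 and O6 form the ketene end, N2 is the imine nitrogen, and C8 links the imine carbon C5 to the ketene carbon C4. Two bonds break: N2-C7 and C7-C4. Both lie in the ring, and the ring is gone on the product side. No pair of atoms that stood apart in the reactant is joined in the products. N2-C5 rises to a double bond, C8-C5 drops to a single bond, and C4-C8 rises to a double bond. C7-O3, drawn double in the ring, is drawn triple in carbon monoxide.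

Throughout this class one molecule becomes two; energies, geometries and harmonic frequencies alike come from B3LYP-D3(BJ)/def2-SVP, gas phase; both reaction energies are taken between the separate, relaxed molecules of the two sides, the reactant side's energy being taken off the product side's. For this step the calculation gives a reaction energy of 41.6 kcal/mol in electronic energy and of 36.6 kcal/mol with zero-point energy: its correction is -5.0 kcal/mol. Zero-point energy is what vibrations hold even at absolute zero; one molecule ends as two, so some vibrations have turned into free motion, and the product side holds less zero-point energy. Taking every class together, over 8,144 computed steps in which one molecule becomes two, none larger than 24 non-hydrogen atoms, -3.8 kcal/mol is the median correction, and from -5.0 kcal/mol to -2.4 kcal/mol lie four in five; for any such step of a class not counted here: take 3.8 kcal/mol off its electronic reaction energy; margin 1.4 kcal/mol. -4.8 kcal/mol is the median correction of 226 counted steps of this one class; four in five of them lie from -5.1 kcal/mol to -4.6 kcal/mol; this step lies inside that range. The class's rule gives a further step's reaction energy with zero-point energy as its electronic reaction energy less 4.8 kcal/mol, give or take 0.3 kcal/mol (how far that range reaches from its median); such a margin covers the correction alone and says nothing of how accurate either reaction energy is. The coarser rule, worked on this step, gives 37.8 kcal/mol where the calculation has 36.6 kcal/mol: 1.2 kcal/mol apart, inside the coarser rule's margin of 1.4 kcal/mol. With the class known, 41.6 kcal/mol less 4.8 kcal/mol comes to 36.8 kcal/mol, which leaves 0.2 kcal/mol to the computed 36.6 kcal/mol, inside the class's margin of 0.3 kcal/mol; the nearer estimate is the class's. This step's electronic reaction energy is better taken from ωB97M-V/def2-TZVP, which on the same geometries gives +30.1 kcal/mol.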